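How do I read this step from its structures, and how far can I trust its barrier on a next step of the same kind?

Take the groups as drawn, on and next to each atom that takes part, in `C/[CH:4]=[CH:2]/[CH2:8][B:5]1OCCO1>>C[C@@H:4]([CH:2]=[CH2:8])[B:5]1OCCO1`. The step drawn here, read from left to right, is a 1,3-borotropic shift of an allylboron compound.

Let us go through the reactant, `C/[CH:4]=[CH:2]/[CH2:8][B:5]1OCCO1`, atom by atom. C8 is a methylene carbon with two hydrogens, bonded to the boron atom B5 on one side and to C2 on the other. C2 bears one hydrogen and is joined by a double bond to C4. C4 also bears one hydrogen, and its other substituent is a methyl group. The double bond is drawn trans, with the methyl group and C8 on opposite sides of it. B5 has three bonds: one to C8 and two to oxygen atoms.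

Those two oxygens are linked through a bridge of two methylene carbons. With the boron atom, they make a five-membered ring. This ring stands unchanged on both sides of the arrow.

Now the changes, which involve four bonds. The B5-C8 bond breaks. The new bond B5-C4 forms. C2-C4 drops to a single bond, and C8-C2 rises to a double bond.

What is new in the product, `C[C@@H:4]([CH:2]=[CH2:8])[B:5]1OCCO1`, is the boron on C4 and the double bond at the end of the chain. C4 now bears boron, the methyl group, one hydrogen and C2, and it is a stereocentre, drawn as one configuration. C8 is now a terminal methylene carbon.

Counted from the reactant at its lowest located minimum: electronic energies, gas phase, geometries from B3LYP-D3(BJ)/def2-SVP throughout. At B3LYP-D3(BJ)/def2-SVP this step's barrier is 42.6 kcal/mol, at B3LYP-D3(BJ)/def2-TZVP 44.9 kcal/mol: a move by +2.3 kcal/mol. Its class, 47 steps computed alike, has a median of +2.2 kcal/mol for that change, with eight of ten from +1.4 kcal/mol to +2.6 kcal/mol: this step lies inside that span. Add the class's median to a barrier at B3LYP-D3(BJ)/def2-SVP: in eight of ten or more of these steps the sum lay within 0.8 kcal/mol of the barrier at B3LYP-D3(BJ)/def2-TZVP; on a next step of the class allow for as much. Held against this step: the sum, 44.8 kcal/mol, lies 0.1 kcal/mol from the barrier at B3LYP-D3(BJ)/def2-TZVP, 44.9 kcal/mol: inside the allowance.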